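Notes on a tertiary amine and chloromethane. The forecaster had the drawn structures and the list of bonds that change, and it had no number from the calculation.

The step as drawn: `C(c1ccc(O)cc1)(=O)N([C@@H]1CCCC[C@H]1[N:5](C)CC=C)C.[CH3:9][Cl:2]>>C1C[C@H]([C@@H](CC1)[N+:5](C)([CH3:9])CC=C)N(C)C(c1ccc(cc1)O)=O.[Cl-:2]`.

As drawn, the step is a halide displacement at carbon by a tertiary amine.

N5 bears an allyl group, a methyl group and a carbon of the cyclohexane ring. The neighbouring ring carbon bears the amide nitrogen. N5-C9 forms and C9-Cl2 breaks, so two neutral partners give a positively charged nitrogen and a chloride ion.

The forecaster reasoned that the growing separation of charge would find no outside help and would push the barrier up. It reasoned that the alkyl groups on N5 should lower the barrier by making the nitrogen a better donor than simple amines. The forecaster argued that the ring substituent would take back part of that gain near the incoming methyl. It expected that cost to stay small because C9 is a methyl carbon. The amide carbonyl could turn its negative end toward the new positive centre and give some electrostatic relief. Free energy terms should then add to the electronic barrier.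

For the geometry, the forecaster pictured a late transition state with charge transfer well advanced. C9-Cl2 should be stretched strongly from its normal length. N5-C9 should be well formed and longer than in the finished product.

The neural network potential OrbMol v2 yielded structures and energies.

Counting starts at the partners' complex, in gas-phase free energy (Grimme's treatment of low modes, at 298 K and 1 atm), except where stated.

The step comes with a 34.4 kcal/mol barrier. The path was traced from a single starting conformer.

The blind forecast of 26.0 kcal/mol for the barrier lies 8.4 kcal/mol under the calculated value.

Next, the two bonds themselves. Bond orders (Wiberg) and charges are from GFN2-xTB.

How far have the two bonds come? The saddle point has an N5-C9 bond order of 0.42 in the transition structure and a C9-Cl2 bond order of 0.48. The same structure has an angle N5-C9-Cl2 of 167° at the transition state.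

Now the distances, chlorine side first. The optimised structures give C9-Cl2 measuring 1.79 Å at the path's reactant end and a C9-Cl2 distance of 2.37 Å at the saddle point.

The guess of 2.38 Å for C9-Cl2 is 0.01 Å longer than the calculated value.

On the nitrogen side, the computation shows N5-C9 at 1.50 Å at the end of the path and an N5-C9 distance of 1.99 Å at the saddle point.

The guess of 2.00 Å for N5-C9 is 0.01 Å longer than the calculated value. The potential stands in for ωB97M-V/def2-TZVPD.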